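I look at `O[C:7](C[C:4]1([OH:2])CC[CH2:6]1)=[O:3]` and at `O[C:7]1([OH:3])C[C:4](=[O:2])CC[CH2:6]1`, and I begin with the forecaster's first thought. The forecaster pictured a four-membered ring that would open and regrow as a six-membered one. It reasoned that the oxygen O2 would push electron density toward the ring bond as its proton leaves. The forecaster thought that C6 would then act as the attacking carbon, and that C7 would be the carbon that accepts it. It reasoned that a proton arriving on O3 should make C7 more accepting.

Now I read the drawings myself. In the reactant C4 sits in a ring of four carbons. It carries the hydroxyl group made of O2 and H2. A methylene group joins C4 to the carboxyl carbon C7. O3 is doubly bonded to C7. In the product C6 is bonded to C7, so the ring has six members. I list the changes. C7-C6 forms. O3-H2 forms. C6-C4 breaks. O2-H2 breaks. C4-O2 rises to a double bond. C7-O3 drops to a single bond. The reacting atoms form a ring of six atoms at the saddle point.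

On to the guesses. The forecaster argued that a carbon shift joined to a proton transfer in a neutral molecule would be demanding. It thought that the carbon-carbon breaking would get poor assistance, so it expected a large barrier. It expected the opening of the small ring to take something off that barrier. For C7-C6 the forecaster expected a long contact, beyond bonding distance but with the moving carbon committed. For H2 it expected a place roughly in the middle between the two oxygens, with O2-H2 stretched. The forecaster judged that making and breaking would both be about equally developed, so it guessed a central transition state.

I commit to that picture and turn to the calculation. Geometry comes before energy. The calculation gives 2.39 Å for C7-C6 and 1.13 Å for O3-H2 and 2.14 Å for C6-C4 and 1.34 Å for O2-H2 at the transition state. I need a definition before I weigh the bonds: by bond order is meant the Wiberg bond order in the IAO basis, by charge the IAO charge, at B3LYP-D3(BJ)/def2-SVP on the data set's geometries. On the proton: O2-H2 has made 60% of its change in bond order at the transition state, and O3-H2 has made 59% of its change in bond order. On the two carbon-carbon bonds: C6-C4 has made 60% of its change in bond order, and C7-C6 has made 29% of its change in bond order. I put the new carbon-carbon bond beside the breaking one: C6-C4 is further along than C7-C6 at the transition state. For these two bonds, making and breaking are less equally developed than the forecaster guessed. Over all four: the four forming and breaking bonds have made 52% of their change in bond order on average at the transition state. The calculation also gives a synchronicity of 0.85 at the transition state. The two carbon-oxygen bonds come next. The calculation finds C4-O2 with a bond order of 1.45 at the transition state and C7-O3 with a bond order of 1.33. For the moving carbon and its target it gives a charge of -0.44 e on C6 and a charge of 0.52 e on C7.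

Now I need energies. The convention: energies are given in electronic energy at B3LYP-D3/TZVP in the gas phase, unless something else is named, and a barrier is counted from the reactant as the data set optimised it on its own. Bond orders and charges are ours, at B3LYP-D3(BJ)/def2-SVP on the geometries of the RGD1 data set; the energies are that set's own, at B3LYP-D3/TZVP; the set assigned the saddle point to this reaction with a trained classifier, and it reports no path followed from it at a DFT level. The calculation gives a barrier of 60.0 kcal/mol in electronic energy at B3LYP-D3/TZVP in the gas phase (above the reactant as the data set optimised it on its own). Between the two sides it gives a reaction energy of -10.0 kcal/mol in electronic energy at B3LYP-D3/TZVP in the gas phase (between the molecules of the two sides, each as the data set optimised it on its own). For the way back it gives a 70.0 kcal/mol reverse barrier in electronic energy at B3LYP-D3/TZVP in the gas phase (above the product as the data set optimised it on its own).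

I go through the verdicts one by one. On the barrier: the blind forecast of 45.0 kcal/mol for the barrier in electronic energy at B3LYP-D3/TZVP in the gas phase (above the reactant as the data set optimised it on its own) came out 15.0 kcal/mol too low. On the new carbon-carbon distance: the blind forecast of 2.15 Å for C7-C6 at the transition state came out 0.24 Å too short. On the old bond to the proton: the forecast of 1.20 Å for O2-H2 came out 0.14 Å too short, which counts as a hit. On the position of the saddle point: the blind forecast that the transition state would be central holds: the saddle point is central.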